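`C[C:6]#[N+:5][S-:1].C/[CH:4]=[N:3]/c1ccc(F)cc1`

Two bonds to make: C6-C4 and S1-N3, both in `C[C:6]#[N+:5][S-:1].C/[CH:4]=[N:3]/c1ccc(F)cc1>>C[C:6]1=[N:5][S:1][N:3](c2ccc(F)cc2)[C@H:4]1C`. On the left, the nitrile sulfide is a chain of C6, N5 and S1, with a methyl group on C6, a formal plus on N5 and a formal minus on S1. The imine carries a methyl group and a hydrogen on C4 and the fluorophenyl group on N3. As drawn, no bond breaks. C4-N3 drops to a single bond, and C6-N5 is drawn triple on the left and double on the right. The product is drawn with a five-membered ring that holds one sulfur, two nitrogens and two carbons.

The step drawn here, read from left to right, is a 1,3-dipolar cycloaddition of a nitrile sulfide to an imine. This way round is one of two ways in which these two partners could add; calculation alone does not settle which way such partners take in an experiment.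

Two things are open. How high does the saddle point between these two ends stand? And which of its several numbers am I quoting when I write "the barrier"?

The level is ωB97M-V/def2-TZVP//B3LYP-D3(BJ)/def2-SVP in the gas phase, the energies are given in electronic energy and a barrier is counted from the separated molecules, unless something else is named. Start from the bare electronic energy: the saddle point has a barrier that comes to 17.7 kcal/mol in electronic energy above the separated molecules at ωB97M-V/def2-TZVP//B3LYP-D3(BJ)/def2-SVP in the gas phase. With zero-point energy in, the same saddle point shows a barrier that comes to 18.6 kcal/mol in electronic energy with zero-point energy above the separated molecules at ωB97M-V/def2-TZVP//B3LYP-D3(BJ)/def2-SVP in the gas phase. Enthalpy gives a barrier that comes to 18.1 kcal/mol in enthalpy above the separated molecules at ωB97M-V/def2-TZVP//B3LYP-D3(BJ)/def2-SVP in the gas phase.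

The free energy of activation is the free-energy gap between the transition state and the reactants, the quantity that sets the rate in transition state theory. For this step, free energy gives a barrier that comes to 30.3 kcal/mol in free energy (harmonic, 1 atm) above the separated molecules at ωB97M-V/def2-TZVP//B3LYP-D3(BJ)/def2-SVP in the gas phase. The treatment of the low modes is the next choice, and it gives a barrier that comes to 31.3 kcal/mol in free energy (low modes after Grimme, 1 atm) above the separated molecules at ωB97M-V/def2-TZVP//B3LYP-D3(BJ)/def2-SVP in the gas phase. The standard state is the final choice, and with the other one the two free energies stand at a barrier that comes to 28.4 kcal/mol in free energy (harmonic, 1 M) above the separated molecules at ωB97M-V/def2-TZVP//B3LYP-D3(BJ)/def2-SVP in the gas phase and a barrier that comes to 29.4 kcal/mol in free energy (low modes after Grimme, 1 M) above the separated molecules at ωB97M-V/def2-TZVP//B3LYP-D3(BJ)/def2-SVP in the gas phase.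

Now keep the structures and change the method. On the geometries optimised at B3LYP-D3(BJ)/def2-SVP, the saddle point's and those of the minima on both sides, the barrier in electronic energy above the separated molecules in the gas phase comes to 10.5 kcal/mol at B3LYP-D3(BJ)/def2-SVP, 11.3 kcal/mol at B3LYP-D3(BJ)/6-31G(d), 13.6 kcal/mol at B3LYP-D3(BJ)/def2-TZVP, 18.9 kcal/mol at ωB97X-D/def2-TZVP and 17.7 kcal/mol at ωB97M-V/def2-TZVP. Against the geometry's own level, from B3LYP-D3(BJ)/def2-SVP to B3LYP-D3(BJ)/6-31G(d)//B3LYP-D3(BJ)/def2-SVP the barrier, counted from the separated molecules, moves by 0.8 kcal/mol: the two values count as about the same; both barriers are in electronic energy in the gas phase. Next, from B3LYP-D3(BJ)/def2-SVP to B3LYP-D3(BJ)/def2-TZVP//B3LYP-D3(BJ)/def2-SVP the barrier, counted from the separated molecules, rises by 3.1 kcal/mol; both barriers are in electronic energy in the gas phase. And from B3LYP-D3(BJ)/def2-SVP to ωB97X-D/def2-TZVP//B3LYP-D3(BJ)/def2-SVP the barrier, counted from the separated molecules, rises by 8.4 kcal/mol; both barriers are in electronic energy in the gas phase.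

Where does the step lead? The path has a reaction energy of -14.1 kcal/mol in electronic energy between the minima at the two ends of the path at B3LYP-D3(BJ)/def2-SVP in the gas phase. The step has a reaction energy of -23.9 kcal/mol in electronic energy between the minima at the two ends of the path at ωB97M-V/def2-TZVP//B3LYP-D3(BJ)/def2-SVP in the gas phase.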